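`CC(=O)[C:1]#[N+:5][O-:2].C[C:3](C)=[S:7]`

All right, let us start with the ring. Five atoms stand in it: C1, N5 and O2 from one molecule, C3 and S7 from the other. Here is the whole step on the board: `CC(=O)[C:1]#[N+:5][O-:2].C[C:3](C)=[S:7]>>CC(=O)[C:1]1=[N:5][O:2][C:3](C)(C)[S:7]1`. The step drawn here, read from left to right, is a 1,3-dipolar cycloaddition of a nitrile oxide to a thiocarbonyl group.

Let us read the left side. C1 carries the acetyl group and a triple bond to N5. N5 bears the formal positive charge and is joined to O2, which bears the formal negative charge. In the other molecule C3 carries two methyl groups and a double bond to S7.

On the right side both formal charges are gone, and the five atoms form a closed ring. Going round it, we pass C1, N5, O2, C3 and S7, and then we are at C1 again. S7 now stands between C1 and C3, and O2 between N5 and C3. The acetyl group stays on C1 outside the ring, and the two methyl groups stay on C3, which now carries four single bonds. Two bonds form, C1-S7 and O2-C3. S7-C3 drops to a single bond. C1-N5 is drawn triple on the left and double on the right, and N5-O2 is drawn single on both sides.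

Two conventions go on the board now. Barriers are counted from the complex of the two partners; unless something else is named they are given in electronic energy, in the gas phase, at B3LYP-D3(BJ)/def2-SVP. By bond order is meant the Wiberg bond order in the IAO basis, by charge the IAO charge.

We begin with the pairs that are to be joined, C1 with S7 and O2 with C3. At 4% of the stretch of the path in which the bonds change the electronic energy at B3LYP-D3(BJ)/def2-SVP in the gas phase is 4.1 kcal/mol above the complex of the two partners, with C1-S7 at 2.80 Å (bond order 0.06), O2-C3 at 2.66 Å (0.06).

Where does the transition state lie? The transition state comes at 35% of the stretch of the path in which the bonds change. How far have the bond changes come there? Judged by how far the bond changes have come at the transition state, 24% on average (under 40% early, over 60% late), the transition state is early; the per cent of the stretch says where it lies on the way, which is another measure. And how high is it? The climb comes out as a barrier in electronic energy above the complex of the two partners at B3LYP-D3(BJ)/def2-SVP in the gas phase that comes to 7.7 kcal/mol. Beside it stands a barrier in electronic energy above the complex of the two partners at ωB97M-V/def2-TZVP//B3LYP-D3(BJ)/def2-SVP in the gas phase that comes to 9.8 kcal/mol. The path has a single stage.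

Now we return to C1-S7 and O2-C3. At 97% of the stretch of the path in which the bonds change the electronic energy at B3LYP-D3(BJ)/def2-SVP in the gas phase is 25.7 kcal/mol below the complex of the two partners, with C1-S7 at 1.88 Å (bond order 0.97), O2-C3 at 1.55 Å (0.83). At 97% of that stretch the path is not yet at its end: the energy there lies 4.7 kcal/mol above the minimum at the product end of the path. The calculation gives a reaction energy in electronic energy between the minima at the two ends of the path at B3LYP-D3(BJ)/def2-SVP in the gas phase that comes to -30.4 kcal/mol. On the same geometries the more reliable ωB97M-V/def2-TZVP gives this step a reaction energy of -39.7 kcal/mol.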